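Start with the adduct as drawn, `F[B-:2](F)([CH2:9][CH:4]=[CH2:3])[N+:5](C1CCCC1)=[CH2:6]`. Boron B2 carries two fluorines, the allyl chain through C9, and nitrogen N5. N5 carries a cyclopentyl ring and a double bond to the methylene carbon C6. The formal charges are minus on boron and plus on nitrogen. Along the allyl chain the atoms run C9, C4, C3, and the double bond lies between C4 and C3, which leaves C3 as a bare methylene end facing nothing yet in the drawing.

The change as drawn is `F[B-:2](F)([CH2:9][CH:4]=[CH2:3])[N+:5](C1CCCC1)=[CH2:6]>>F[B:2](F)[N:5](C1CCCC1)[CH2:6][CH2:3][CH:4]=[CH2:9]`. As drawn, from left to right, this step is a transfer of the allyl group from boron to the imine carbon within the adduct of an allylborane with an imine, over a ring of six, giving an aminoborane. So C3-C6 forms and C9-B2 breaks. C4-C9 rises to a double bond, C3-C4 drops to a single bond, and N5-C6 drops to a single bond. The product, `C=CCCN(B(F)F)C1CCCC1`, carries no formal charges. At the saddle point the reacting atoms form a ring of six atoms, in a chair.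

How high is the climb to that saddle point? And how does the number move when the starting point, the level or the medium is changed?

Unless something else is named, an energy here is an electronic energy at ωB97M-V/def2-TZVP on geometries from B3LYP-D3(BJ)/def2-SVP in the gas phase and a barrier is counted from the reactant at its lowest located minimum. On that footing the step needs a 10.0 kcal/mol barrier above the reactant at its lowest located minimum, in electronic energy at ωB97M-V/def2-TZVP//B3LYP-D3(BJ)/def2-SVP in the gas phase.

A second starting point is the minimum that the path itself reaches at its reactant end. Counted from there, the calculation has a 10.0 kcal/mol barrier above the minimum at the reactant end of the path, in electronic energy at ωB97M-V/def2-TZVP//B3LYP-D3(BJ)/def2-SVP in the gas phase.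

Now keep the structures and change the level. With the saddle point and the minima on both sides kept as optimised at B3LYP-D3(BJ)/def2-SVP, the barrier in electronic energy above the reactant at its lowest located minimum in the gas phase comes to 6.8 kcal/mol at B3LYP-D3(BJ)/def2-SVP, 6.2 kcal/mol at B3LYP-D3(BJ)/6-31G(d), 9.3 kcal/mol at ωB97X-D/6-311+G(d,p), 9.2 kcal/mol at ωB97X-D/def2-TZVP and 10.0 kcal/mol at ωB97M-V/def2-TZVP.

How far does each level shift the barrier from the one used for the geometries? Set against B3LYP-D3(BJ)/def2-SVP, B3LYP-D3(BJ)/6-31G(d)//B3LYP-D3(BJ)/def2-SVP moves the barrier, counted from the reactant at its lowest located minimum, by 0.6 kcal/mol: the two values count as about the same; both barriers are in electronic energy in the gas phase. Next in line, set against B3LYP-D3(BJ)/def2-SVP, ωB97X-D/6-311+G(d,p)//B3LYP-D3(BJ)/def2-SVP raises the barrier, counted from the reactant at its lowest located minimum, by 2.5 kcal/mol; both barriers are in electronic energy in the gas phase. For the third comparison, set against B3LYP-D3(BJ)/def2-SVP, ωB97X-D/def2-TZVP//B3LYP-D3(BJ)/def2-SVP raises the barrier, counted from the reactant at its lowest located minimum, by 2.4 kcal/mol; both barriers are in electronic energy in the gas phase.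

Last comes the medium, with two continuum treatments for each of two media. At B3LYP-D3(BJ)/def2-SVP, in electronic energy, a conductor-like polarizable continuum model of toluene in place of the gas phase moves the barrier, counted from the reactant at its lowest located minimum, by 0.9 kcal/mol: the two values count as about the same. With the second treatment of that medium, at B3LYP-D3(BJ)/def2-SVP, in electronic energy, the SMD (solvation model based on density) continuum model of toluene in place of the gas phase moves the barrier, counted from the reactant at its lowest located minimum, by 0.9 kcal/mol: the two values count as about the same. The other medium gets the same pair of treatments. At B3LYP-D3(BJ)/def2-SVP, in electronic energy, a conductor-like polarizable continuum model of acetonitrile in place of the gas phase raises the barrier, counted from the reactant at its lowest located minimum, by 1.6 kcal/mol. With its second treatment, at B3LYP-D3(BJ)/def2-SVP, in electronic energy, the SMD (solvation model based on density) continuum model of acetonitrile in place of the gas phase raises the barrier, counted from the reactant at its lowest located minimum, by 1.8 kcal/mol.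

Where does the step lead?

The step shows a -22.4 kcal/mol reaction energy between the minima at the two ends of the path, in electronic energy at B3LYP-D3(BJ)/def2-SVP in the gas phase. The calculation also gives a -23.4 kcal/mol reaction energy between the minima at the two ends of the path, in electronic energy at ωB97M-V/def2-TZVP//B3LYP-D3(BJ)/def2-SVP in the gas phase.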